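Let us put the step on the board: `CC1(C)C[CH-:1][C:6](=[CH2:9])[N+:7]1(C)C>>CC(C)(C[CH:1]=[C:6]=[CH2:9])[N:7](C)C`. Start with the left side and read off what sits around the reacting atoms. C6 carries a methylene end, C9, through a double bond. C6 is also bonded to two ring atoms: C1, which bears the formal negative charge, and N7, which bears the formal positive charge. N7 carries two methyl groups, and its remaining ring bond goes to a carbon with two methyl groups of its own. Counting round, the ring has five atoms. On the right side that ring is open and both formal charges are gone. So N7-C6 breaks and C1-C6 rises to a double bond, which leaves C6 as the central carbon of an allene and N7 as a neutral amine. As drawn, C6 and C9 stay doubly bonded on both sides.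

What should we anticipate from these structures alone? The forecaster reasoned that the negative charge was already spread over C1, C6 and C9. It mistakenly thought the new double bond would need almost no reorganization of that fragment, which in fact must straighten at C6 and twist its ends perpendicular to each other to become an allene. The forecaster argued that breaking the bond to the cationic nitrogen would cancel the two charges in the same motion. One would then expect a low barrier, and the forecaster pictured the bond to nitrogen stretched only partway at the saddle point.

How far does N7-C6 stretch on the way there? The calculation starts from N7-C6 measuring 1.55 Å at the reactant end of the path and reaches N7-C6 measuring 1.75 Å at the transition state. The forecast of 2.02 Å for N7-C6 was 0.27 Å too long.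

We also want to know how far each bond has come, and for that we agree on terms: the charges are IAO charges and the bond orders are of Wiberg's kind, in the IAO basis, at B3LYP-D3(BJ)/def2-SVP. At the saddle point we read an N7-C6 bond order of 0.61 at the transition state, beside a C1-C6 bond order of 1.59 and a C9-C6 bond order of 1.61. N7-C6 stands at 29% of its change in bond order, and the transition state is early. Along the whole route, the path has a single stage.

How high is the climb to that point? One convention goes on the board: unless something else is named, an energy here is an electronic energy at ωB97M-V/def2-TZVP on geometries from B3LYP-D3(BJ)/def2-SVP in the gas phase, and a barrier is counted from the minimum at the reactant end of the path. In the calculation, on the geometries optimised at B3LYP-D3(BJ)/def2-SVP, the saddle point's and those of the minima on both sides, the barrier in electronic energy above the minimum at the reactant end of the path in the gas phase comes to 1.8 kcal/mol at B3LYP-D3(BJ)/def2-SVP, 3.7 kcal/mol at M06-2X/def2-TZVP and 3.4 kcal/mol at ωB97M-V/def2-TZVP. For the height of the climb, the blind forecast of 8.0 kcal/mol for the barrier in electronic energy above the minimum at the reactant end of the path at ωB97M-V/def2-TZVP//B3LYP-D3(BJ)/def2-SVP in the gas phase was 4.6 kcal/mol too high.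

Where does the step end? The calculation places the open-chain amine at a -18.3 kcal/mol reaction energy in electronic energy between the minima at the two ends of the path at ωB97M-V/def2-TZVP//B3LYP-D3(BJ)/def2-SVP in the gas phase.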